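`C[B:6](C)[CH2:3]/[CH:5]=[CH:2]/c1ccc(Br)cc1`

Notes to self, reading the drawing. Boron B6 carries two methyl groups and the methylene carbon C3; C2, the alkene carbon not bonded to C3, carries a para-bromophenyl group and one hydrogen. Between them sits C5, the other alkene carbon, with one hydrogen of its own. The reaction as drawn: `C[B:6](C)[CH2:3]/[CH:5]=[CH:2]/c1ccc(Br)cc1>>C[B:6](C)[C@@H:2](c1ccc(Br)cc1)[CH:5]=[CH2:3]`. As drawn, from left to right, this step is a 1,3-borotropic shift of an allylboron compound.

The reactant is a three-carbon chain with boron at one end and the aryl group at the other. B6 is bonded to C3, C3 to C5 by a single bond, and C5 to C2 by a double bond, drawn trans. B6 has three bonds, all to carbon, and the drawing shows nothing else on it. The two methyl groups stay on boron through the step, and the bromine stays on its phenyl ring at the position para to the chain. Four bonds change, all of them within the chain or at boron. B6-C2 forms. B6-C3 breaks. C3-C5 rises to a double bond. C5-C2 drops to a single bond. No atom enters or leaves, and each hydrogen stays on its carbon, so reactant and product are isomers. The product is `[CH2:3]=[CH:5][C@@H:2]([B:6](C)C)c1ccc(Br)cc1`. New in it: C2 bears boron, the aryl group, C5 and one hydrogen, and C3 is the methylene end of the new double bond. Those are four different groups on C2, and the drawing gives that carbon a defined configuration.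

Both barriers are electronic energies in the gas phase, counted from the reactant at its lowest located minimum, on geometries from B3LYP-D3(BJ)/def2-SVP. From B3LYP-D3(BJ)/def2-SVP to B3LYP-D3(BJ)/def2-TZVP this step's barrier goes from 16.3 kcal/mol to 17.7 kcal/mol: by +1.4 kcal/mol. Among the 49 steps of its class computed alike the median move is +2.2 kcal/mol; between +1.6 kcal/mol and +2.6 kcal/mol lie eight of ten: this step lies under the lower end of that span. Add the class's median to a barrier at B3LYP-D3(BJ)/def2-SVP: in eight of ten or more of these steps the sum lay within 0.6 kcal/mol of the barrier at B3LYP-D3(BJ)/def2-TZVP; on a next step of the class allow for as much. For this step the sum is 18.5 kcal/mol and the barrier at B3LYP-D3(BJ)/def2-TZVP 17.7 kcal/mol: 0.8 kcal/mol apart, outside the allowance; with nothing added the two barriers lie 1.4 kcal/mol apart; this step is itself among the 49 steps counted.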